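`COC[N:8]=[N+:5]=[N-:3].CS(=O)(=O)[C:1](C)=[CH2:4]>>COC[N:8]1[N:5]=[N:3][C@@:1](C)(S(C)(=O)=O)[CH2:4]1`

`COC[N:8]=[N+:5]=[N-:3].CC(=O)[C:1](C)=[CH2:4]>>COC[N:8]1[N:5]=[N:3][C@:1](C)(C(C)=O)[CH2:4]1`

The pair shown is made of two reactions of a single class: from left to right as drawn, a 1,3-dipolar cycloaddition of an azide to an alkene each time.

The single change between the two drawings is the group on C1: a methylsulfonyl group in the methylsulfonyl member, an acetyl group in the acetyl member. On the left-hand side of each reaction stand two separate molecules. One is methoxymethyl azide, a chain of three nitrogens, N8, N5 and N3, with the methoxymethyl group on N8, a positive formal charge on N5 and a negative one on N3. The other is an alkene with a methylene end, C4, and a second end, C1, which carries a methyl group and the varied group. On the right-hand side stands one molecule, built on a five-membered ring of N8, N5, N3, C1 and C4. It has two bonds that the left-hand side has not: N8-C4 and N3-C1. C4-C1 drops to a single bond, N8-N5 drops to a single bond, and the two formal charges are gone. On the left, the varied group sits directly on C1, an atom whose bonds change, joined through sulfur in the methylsulfonyl member and through the carbonyl carbon in the acetyl member. On the right it sits on C1 as well, now the ring carbon bonded to N3 and C4.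

The four numbers rest on the structures optimised at B3LYP-D3(BJ)/def2-SVP, on which the harmonic frequencies are computed at the same level; only the kind of energy changes; level and medium stay B3LYP-D3(BJ)/def2-SVP and the gas phase; one definition serves both members: right-hand side less left-hand side, taken between the separate, relaxed molecules of the two sides; reaction energies are ranked with their signs, the more negative being the lower, and not ranked at 1.0 kcal/mol or less apart; the conditions behind a free energy are an ideal gas at 1 atm for each molecule, and 298.15 K; a product that is one molecule has less free motion than the two reactants had, and only the free energy counts that loss of entropy.

For the reaction energy in electronic energy the calculation returns -34.3 kcal/mol for the methylsulfonyl member and -29.2 kcal/mol for the acetyl member: a difference of 5.1 kcal/mol, and the methylsulfonyl member lies lower.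

The methylsulfonyl member has a reaction energy of -16.9 kcal/mol in free energy, the acetyl member one of -11.9 kcal/mol: the methylsulfonyl member is lower in reaction energy by 5.0 kcal/mol.

Subtracting the methylsulfonyl member's reaction energy from the acetyl member's gives the energy of a formal exchange: the acetyl member's reaction forwards, the methylsulfonyl member's backwards.

Between electronic energy and free energy the shifts in reaction energy are +17.4 kcal/mol for the methylsulfonyl member, +17.3 kcal/mol for the acetyl member; that takes the difference from +5.1 kcal/mol to +5.0 kcal/mol: a change of 0.1 kcal/mol.

The count for this class covers 490 pairs built from 505 reactions: 0.4 kcal/mol is the median size of a difference's change, 17.6 kcal/mol that of a reaction energy's shift; in eight pairs out of ten the change is 0.7 kcal/mol or less; for the 350 pairs that can be ranked in electronic energy, the ranking in free energy is the same in 320, reversed in 1 and too close to call in 29; this pair was itself counted.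

For a pair of the class that was not counted, no correction is applied: the difference in electronic energy is taken over in free energy, and eight times out of ten that misses by 0.7 kcal/mol or less; in 320 of the 350 ranked pairs the lower member stays the same; the 0.4 kcal/mol of a difference compares with 17.6 kcal/mol for a reaction energy on its own: at least double; the 0.7 kcal/mol reflects how the differences scatter, not how accurate the harmonic treatment is.

Carried over unchanged, this pair's difference would be off by 0.1 kcal/mol, within the 0.7 kcal/mol allowed; and the methylsulfonyl member keeps the lower reaction energy from electronic energy to free energy.

How often such an estimate holds was counted on some computed cases of the class; for further cases it may hold less often.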